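How far along its path does the saddle point of the step `C[C:2](=O)[O:7]/[CH:4]=[CH:8]\[C:5](c1ccccn1)=[O:9]>>C[C:2](=O)[O:9]/[C:5](c1ccccn1)=[CH:8]\[CH:4]=[O:7]` lie, and does this step go with its class?

Let us begin with the bonds that have to be made and broken. O9-C2 forms and O7-C2 breaks. One bond is made, one is lost, and C2 is the atom they share.

The step drawn here, read from left to right, is a 1,5-shift of an acyl group between the two oxygens of an enol ester of a 1,3-dicarbonyl compound.

Now take the two molecules in turn and read them as drawn. The reactant is `C[C:2](=O)[O:7]/[CH:4]=[CH:8]\[C:5](=[O:9])c1ccccn1`. Its five atoms O7, C4, C8, C5 and O9 make an unbranched chain, with an oxygen at each end. O7 is the ester oxygen of the enol ester and carries the acyl group through C2. C4 and C8 are joined by a double bond, and each of them bears one hydrogen. C5 is a ketone carbon, doubly bonded to O9.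

The product is `C[C:2](=O)[O:9]/[C:5](=[CH:8]\[CH:4]=[O:7])c1ccccn1`. The chain of five atoms is still there, but the acyl group now sits on O9, and O7 has become the oxygen of an aldehyde, with C4 as the aldehyde carbon. The chain has to rearrange its bonds for this to happen. C5-C8 rises to a double bond. C4-O7 rises to a double bond. O9-C5 drops to a single bond. C8-C4 drops to a single bond. The new enol ester therefore has its double bond between C5 and C8.

What else stands at the reacting atoms? C2 bears a methyl group and a doubly bonded oxygen with no label, and it keeps both of them from the left side of the reaction to the right. C5 bears no hydrogen. Its substituent is a pyridine ring, joined through the ring carbon next to the ring nitrogen, and this ring stays on C5 throughout. The double bond of the reactant has O7 and C5 on the same side, and the double bond of the product has O9 and C4 on the same side.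

How far a bond has come means the share that it has made of its change in Wiberg bond order between the path's two ends; energies are electronic, at B3LYP-D3(BJ)/def2-SVP, in the gas phase, counted from the minimum at the reactant end of the path.

13.0 kcal/mol up to the saddle point, +0.6 kcal/mol from end to end of the path.

The saddle point in numbers: O9-C2 1.76 Å (bond order 0.46) and O7-C2 1.77 Å (bond order 0.45).

50%: so far, on the mean, the two forming and breaking bonds have come at the saddle point; over 73 steps of the class, computed alike, the median is 50%, and the middle eight tenths run from 49% to 51%: this step lies at that median.

Halved at the median of their reaction energies, +0.3 kcal/mol, these steps show a median of 50% at the saddle points of the half with the lower reaction energies and of 51% in the other half: within a point of each other: in this class the two halves do not part; this step is of the half with the higher reaction energies.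

Its class beside two others computed alike, in the order of their median reaction energies; each gives that median and the median of how far the bonds have come at the saddle points: a 1,3-dipolar cycloaddition of an azomethine ylide to an alkyne, 123 steps: -67.2 kcal/mol, 21%; a [2+2] cycloaddition of a ketene with a carbonyl compound to a beta-lactone, 342 steps: -30.7 kcal/mol, 34%; this step's class, 73 steps: +0.3 kcal/mol, 50%.

Within one point of the median of this step's class: there lie eight of ten or more of its steps, and so much a next step of the class has to allow for.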